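In `Fc1ccccc1[C:8](=[CH2:9])[N-:5][N+:3]#[C:6]c1ccccc1>>Fc1ccccc1[C:8]1=[N:5][N:3]=[C:6](c2ccccc2)[CH2:9]1`, which bonds have to be made and broken among C6-C9, N5-C8, C6-N3 and C8-C9?

As drawn, from left to right, this step is a 1,5-electrocyclisation of an N-vinyl nitrile imine.

One bond forms: C6-C9, between two carbon atoms that stand apart in the chain of the reactant. No bond breaks outright. The other three bonds change their drawn order. N5-C8 rises to a double bond, and C8-C9 drops to a single bond. C6-N3 is a triple bond on the left of the arrow and a double bond on the right.

What, then, is the reactant? It is an open chain of five heavy atoms, running C9, C8, N5, N3, C6. C9 is a methylene end, doubly bonded to C8. C8 is singly bonded to N5. N5 carries the formal negative charge, and its neighbour N3 carries the formal positive charge. N3 is triply bonded to C6.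

What sits at these atoms beyond the chain? C8 bears a phenyl ring with a fluorine atom on the ring carbon next to the point of attachment. C6 bears a plain phenyl group. C9 bears two hydrogen atoms, and neither nitrogen atom bears any substituent.

What is new in the product? A five-membered ring has closed through C6-C9, and the formal charges are gone. C9 is now a ring methylene group between C6 and C8, and each of these two carbon atoms keeps its aryl group.

Counted from the reactant at its lowest located minimum: electronic energies, gas phase, geometries from B3LYP-D3(BJ)/def2-SVP throughout.

This step's barrier reads 17.4 kcal/mol at M06-2X/def2-TZVP and 12.4 kcal/mol at ωB97M-V/def2-TZVP, a move by -5.0 kcal/mol.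

For that change the class's median is -4.8 kcal/mol over 52 steps computed alike; eight of ten lie between -5.1 kcal/mol and -3.7 kcal/mol; this step lies inside that span.

Add the class's median to a barrier at M06-2X/def2-TZVP: in eight of ten or more of these steps the sum lay within 1.1 kcal/mol of the barrier at ωB97M-V/def2-TZVP; on a next step of the class allow for as much.

This step's own sum, 12.6 kcal/mol, misses its barrier at ωB97M-V/def2-TZVP by 0.2 kcal/mol: within the allowance; taken as it is, the barrier at M06-2X/def2-TZVP misses that at ωB97M-V/def2-TZVP by 5.0 kcal/mol; this step is one of the 52 steps counted.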